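`Clc1cccc([S@@:8](=[O:2])[S:3][CH:7]2CCCC2)c1`

H7-O2 has to be made, and H7-C7 and S3-S8 have to be broken, in the step `Clc1cccc([S@@:8](=[O:2])[S:3][CH:7]2CCCC2)c1>>Clc1cccc([S:8][OH:2])c1.C1CC[C:7](=[S:3])C1`: what do these changes do to the atoms that carry them, and how high is the barrier? The step drawn here, read from left to right, is a syn elimination of a thiosulfinate over five centres, giving a thiocarbonyl compound and a sulfenic acid.

The reactant `[O:2]=[S@@:8]([S:3][CH:7]1CCCC1)c1cccc(Cl)c1` has two sulfur atoms joined to each other. S8 is the sulfinyl sulfur, a stereocentre: it bears O2 by a double bond, S3 by a single bond, and an aromatic ring with a chlorine atom meta to the point of attachment. S3 has two neighbours, S8 and C7. C7 is a carbon atom of a saturated cyclopentane ring, and H7 is the one hydrogen atom it bears.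

H7 is the atom that changes partners: H7-C7 breaks and H7-O2 forms, which places this hydrogen on the oxygen atom of the same molecule. S3-S8 breaks, and the reactant comes apart into two molecules. C7-S3 rises to a double bond, and S8-O2 drops to a single bond. At the saddle point, O2, S8, S3, C7 and H7 form a ring of five atoms.

New in `[OH:2][S:8]c1cccc(Cl)c1` is the hydroxyl group on S8, which now has the aromatic ring and O2 as its two neighbours. New in `[S:3]=[C:7]1CCCC1` is the thiocarbonyl group, with C7 now bearing S3 by a double bond and no hydrogen.

Barriers from the reactant at its lowest located minimum, in electronic energy, in the gas phase, on geometries optimised at B3LYP-D3(BJ)/def2-SVP. +2.2 kcal/mol: by so much this step's barrier moves from M06-2X/def2-TZVP, 27.2 kcal/mol, to ωB97M-V/def2-TZVP, 29.4 kcal/mol. That move has a median of +2.1 kcal/mol in its class (96 steps computed alike) and runs from +1.8 kcal/mol to +2.2 kcal/mol in eight of ten: this step lies at the upper edge of that span. The barrier at ωB97M-V/def2-TZVP of a next step computed alike is estimated by its barrier at M06-2X/def2-TZVP with the class's median added, give or take 0.3 kcal/mol: in eight of ten cases or more a counted step stayed within the allowance. With nothing added this step's barriers at M06-2X/def2-TZVP and at ωB97M-V/def2-TZVP lie 2.2 kcal/mol apart; once the median is added the distance is 0.1 kcal/mol (the sum: 29.3 kcal/mol): within the allowance. None of the 96 steps counted is this step.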